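On the alkyne side of the reaction as drawn, `O=[C:5]=[CH2:2].CS[C:6]#[C:3]C>>CS[C:6]1=[C:3](C)[CH2:2][C:5]1=O`, a sulfur atom carrying a methyl group sits on C6 and a methyl group sits on C3, while on the ketene side C2 carries two hydrogens and C5 carries an oxygen. As drawn, from left to right, this step is a [2+2] cycloaddition of a ketene with an alkyne to a cyclobutenone.

The ketene `[CH2:2]=[C:5]=O` is a chain of three heavy atoms: the methylene end C2, the central carbon C5 and the oxygen. C5 is double-bonded to both of its neighbours and carries no hydrogen. The alkyne `C[C:3]#[C:6]SC` has its triple bond between C6 and C3. Each of these two carbons bears one substituent beyond the triple bond: C6 the sulfur of the methylsulfanyl group, C3 a methyl carbon. The two ends of the alkyne are therefore different, and the two carbons of the ketene are different as well. The labels pair them in one way: C2 with C3, and C5 with C6. The methylene end of the ketene thus bonds to the alkyne carbon with the methyl group, and the central ketene carbon bonds to the alkyne carbon with the sulfur.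

Two bonds form, C2-C3 and C5-C6. C2-C5 drops to a single bond, and C6-C3, a triple bond in the alkyne, becomes a double bond. The product `CS[C:6]1=[C:3](C)[CH2:2][C:5]1=O` has a new four-membered ring of carbon atoms, in which C5 bears the carbonyl oxygen, C2 bears its two hydrogens, and the ring double bond joins C6, with its sulfur group, to C3, with its methyl group.

Barriers from the separated molecules, in electronic energy, in the gas phase, on geometries optimised at B3LYP-D3(BJ)/def2-SVP. This step's barrier reads 25.5 kcal/mol at B3LYP/def2-SVP and 19.1 kcal/mol at B3LYP-D3(BJ)/def2-SVP, a move by -6.4 kcal/mol. Eight of ten of the 65 steps of its class computed alike show a move between -7.9 kcal/mol and -4.7 kcal/mol, with a median of -5.9 kcal/mol: this step lies inside that span. A next step of this class computed alike: its barrier at B3LYP/def2-SVP plus the class's median, give or take 2.0 kcal/mol, is what to expect at B3LYP-D3(BJ)/def2-SVP: it held in eight of ten or more of these steps. This step's own sum, 19.6 kcal/mol, misses its barrier at B3LYP-D3(BJ)/def2-SVP by 0.5 kcal/mol: within the allowance; taken as it is, the barrier at B3LYP/def2-SVP misses that at B3LYP-D3(BJ)/def2-SVP by 6.4 kcal/mol; this step is one of the 65 steps counted.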